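`Cl[C:4]([CH:3]=[CH2:6])=[CH2:5].COC(=O)[C:7](Cl)=[CH2:2]`

Start with the ring of six reacting atoms at the saddle point: C6, C3, C4, C5, C2 and C7. Where do they come from? Four of them belong to the diene `C=CC(=C)Cl`, with labels `Cl[C:4]([CH:3]=[CH2:6])=[CH2:5]`. The other two, C7 and C2, belong to the alkene `C=C(Cl)C(=O)OC`, with labels `COC(=O)[C:7](Cl)=[CH2:2]`. C4 bears a chlorine atom. C7 bears a chlorine atom and the methyl ester group.

Now follow the bonds with me. C6-C7 forms and C5-C2 forms, one at each end of the diene. C6-C3 drops to a single bond, C4-C5 drops to a single bond, and C7-C2 drops to a single bond. C3-C4 rises to a double bond. What do you end up with? The product `COC(=O)[C@]1(Cl)CC=C(Cl)CC1`, a cyclohexene that carries both chlorine atoms and the ester group. The diene reacts in its s-cis form, and the saddle point treated here is the exo one.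

Where were the geometries found? The saddle point and the minima on both sides were optimised at B3LYP-D3(BJ)/def2-SVP in the gas phase. The two other levels are single points on those structures. You can ask two things. What does going to another basis set, with the same functional name, do to the barrier of this step? And what does going to the other functional name, with the basis set kept, do to it?

Before any energy, one convention: what follows is electronic energy at B3LYP-D3(BJ)/def2-SVP in the gas phase wherever nothing else is named, with each barrier counted from the separated molecules.

Take the basis set to begin with: in electronic energy in the gas phase, the change from B3LYP-D3(BJ)/def2-SVP to B3LYP-D3(BJ)/6-31G(d)//B3LYP-D3(BJ)/def2-SVP moves the barrier, counted from the separated molecules, by 0.4 kcal/mol, which counts as about the same. Then the other level: in electronic energy in the gas phase, the change from B3LYP-D3(BJ)/def2-SVP to ωB97X-D/def2-SVP//B3LYP-D3(BJ)/def2-SVP raises the barrier, counted from the separated molecules, by 4.7 kcal/mol.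

How high is the barrier itself in each case? For the geometry's own level the calculation gives a barrier in electronic energy above the separated molecules at B3LYP-D3(BJ)/def2-SVP in the gas phase that comes to 10.2 kcal/mol. The single points with the second basis set yield a barrier in electronic energy above the separated molecules at B3LYP-D3(BJ)/6-31G(d)//B3LYP-D3(BJ)/def2-SVP in the gas phase that comes to 9.9 kcal/mol. For the third level you have a barrier in electronic energy above the separated molecules at ωB97X-D/def2-SVP//B3LYP-D3(BJ)/def2-SVP in the gas phase that comes to 15.0 kcal/mol.

And what does the step release? In the same order of levels, the computed values are a reaction energy in electronic energy between the separate, relaxed molecules of the two sides at B3LYP-D3(BJ)/def2-SVP in the gas phase that comes to -49.8 kcal/mol, a reaction energy in electronic energy between the separate, relaxed molecules of the two sides at B3LYP-D3(BJ)/6-31G(d)//B3LYP-D3(BJ)/def2-SVP in the gas phase that comes to -49.5 kcal/mol and a reaction energy in electronic energy between the separate, relaxed molecules of the two sides at ωB97X-D/def2-SVP//B3LYP-D3(BJ)/def2-SVP in the gas phase that comes to -56.4 kcal/mol. Outside that comparison, ωB97M-V/def2-TZVP, which benchmarks usually find more accurate, gives this step a barrier of 17.6 kcal/mol and a reaction energy of -50.0 kcal/mol on the same geometries.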